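Notes to self on one step, so that I can follow it again later: `[N-:2]=[N+:7]=[O:3].CCC[C:8](C)=[CH2:1]>>CCC[C@:8]1(C)[N:2]=[N:7][O:3][CH2:1]1`.

On seeing these structures the forecaster thought that nitrous oxide would be a very reluctant dipole. The forecaster reasoned that its pi system would be strongly stabilized and that its frontier orbitals would sit far from those of a simple alkene. The methyl and propyl groups on C8 should raise the occupied pi orbital of the alkene, and that should ease the barrier somewhat. The forecaster concluded that the step would stay difficult all the same.

Now the drawing itself. C1 is the terminal methylene end of the alkene, and C8 carries the methyl and the propyl group. O3 has to bond to C1 and N2 to C8, which closes a five-membered ring. O3-N7 and C1-C8 each drop to a single bond on the way to the product.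

The forecaster expected O3-C1 to be the shorter of the two new bonds at the transition state. The forecaster reasoned that C1 would be open and electron-rich and, probably mistakenly, that the oxygen end would be the electrophilic terminus of the dipole, a role that in nitrous oxide usually falls to the terminal nitrogen. N2-C8 should stay noticeably longer, since the methyl and propyl groups on C8 would stand in its way. The transition state should be central, since both new bonds would be only partly formed while the alkene and the dipole would have partly lost their multiple-bond character.

The step drawn here, read from left to right, is a 1,3-dipolar cycloaddition of nitrous oxide to an alkene.

Partner A is `[N-:2]=[N+:7]=[O:3]`, which bears N2, O3 and N7, and partner B is `[CH2:1]=[C:8](C)CCC`, which bears C1 and C8. The level is ωB97M-V/def2-TZVP//B3LYP-D3(BJ)/def2-SVP in the gas phase, the energies are given in electronic energy and a barrier is counted from the separated molecules, unless something else is named. The charges are IAO charges and the bond orders are of Wiberg's kind, in the IAO basis, at B3LYP-D3(BJ)/def2-SVP. The path has a single stage.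

I start from the separate molecules and their frontier orbitals. Partner A brings the HOMO of partner A at -9.4 eV at B3LYP-D3(BJ)/def2-SVP and the LUMO of partner A at -0.5 eV at B3LYP-D3(BJ)/def2-SVP. Partner B brings the HOMO of partner B at -6.7 eV at B3LYP-D3(BJ)/def2-SVP and the LUMO of partner B at 0.5 eV at B3LYP-D3(BJ)/def2-SVP. The gap from the HOMO of partner A to the LUMO of partner B at B3LYP-D3(BJ)/def2-SVP, 9.9 eV, is larger than the gap from the HOMO of partner B to the LUMO of partner A at B3LYP-D3(BJ)/def2-SVP, 6.2 eV.

Now the height of the climb. The calculation arrives at a barrier that comes to 30.0 kcal/mol in electronic energy above the separated molecules at ωB97M-V/def2-TZVP//B3LYP-D3(BJ)/def2-SVP in the gas phase. The blind forecast of 27.0 kcal/mol for the barrier in electronic energy above the separated molecules at ωB97M-V/def2-TZVP//B3LYP-D3(BJ)/def2-SVP in the gas phase lies 3.0 kcal/mol under the calculated value. For the step as a whole, from the two partners to the ring, there is a reaction energy of -12.9 kcal/mol in electronic energy between the separate, relaxed molecules of the two sides at ωB97M-V/def2-TZVP//B3LYP-D3(BJ)/def2-SVP in the gas phase.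

Next, the saddle point itself, which has a single imaginary frequency of 440i cm-1. Taking the oxygen-carbon contact on its own, the optimised structure has an O3-C1 distance of 2.07 Å at the transition state, to be set beside an O3-C1 distance of 1.43 Å at the product end of the path. The blind forecast of 2.05 Å for O3-C1 at the transition state is 0.02 Å shorter than the calculated value and counts as a hit. The nitrogen-carbon contact comes out with an N2-C8 distance of 2.03 Å, to be set beside an N2-C8 distance of 1.49 Å at the product end of the path. The blind forecast of 2.35 Å for N2-C8 at the transition state is 0.32 Å longer than the calculated value.

What remains is the look of the saddle point, so how far have the bonds come there? The two new bonds have a bond order of 0.36 for O3-C1 and a bond order of 0.41 for N2-C8. Within the partners themselves the computed structure has a bond order of 1.38 for O3-N7, a bond order of 1.46 for C1-C8 and a bond order of 2.09 for N2-N7. On the electrons, partner B has given up 0.18 e of charge at the transition state, and partner A has taken up 0.18 e of charge at the transition state. The two new bonds share a synchronicity of 0.93 at the transition state. O3-C1 stands at 38% of its change in bond order at the transition state, and N2-C8 stands at 44% of its change in bond order. On average the two forming bonds stand at 41% of their change in bond order. The blind forecast that the transition state would be central holds: the transition state is central.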